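How long is the new carbon-carbon bond at the saddle point, and what is the barrier?

I write the step down: `c1c2c(c(nc(n2)[CH:8]=[CH2:5])N2CCN(CC2)c2c(OC)cccc2)cc(c1OC)OC.C1[CH:6]CCCC1>>N1(CCN(CC1)c1c(cccc1)OC)c1c2c(nc([CH:8][CH2:5][CH:6]3CCCCC3)n1)cc(c(OC)c2)OC`

The change drawn is an attack of a carbon radical on the methylene end of a vinyl arene.

Now I read the drawing. The cyclohexyl radical carries its unpaired electron on C6. That carbon holds one hydrogen and two ring carbons of a six-membered ring. In the substrate, C5 is the methylene carbon, with two hydrogens. C8 holds one hydrogen and is bonded to a ring carbon that stands between two ring nitrogens. One bond forms: C5-C6. C5-C8 falls to a single bond. In the product, C8 bears the unpaired electron, and it stays bonded to that same ring carbon.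

Two questions are open. How close do C5 and C6 come at the transition state? How far does the double bond stretch there?

I begin with the double bond in the substrate. It shows a C5-C8 distance of 1.33 Å at the reactant end.

And at the transition state? The computation finds C5-C6 of length 2.34 Å in the transition state, alongside a C5-C8 distance of 1.35 Å in the transition structure.

And in the product? The computed structure shows C5-C6 of length 1.54 Å at the product end of the path, beside C5-C8 at 1.48 Å at the product end.

Now I need the energies. For these, counting starts at the two partners' complex, with gas-phase electronic energy. The source of both energies and geometries is a neural network potential named OrbMol v2.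

How high is the climb? I get a barrier of 4.4 kcal/mol. One conformer and arrangement of the partners was followed, and a lower one may exist.

Where does the step finish? I write down a -31.0 kcal/mol reaction energy between the two end minima. The potential was built to copy ωB97M-V with def2-TZVPD.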